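`C[C:5]([O:9][C@H:2](C(=O)C(F)(F)F)[CH:8]=[CH2:3])=[CH2:7]>>C[C:5](=[O:9])[CH2:7][CH2:3]/[CH:8]=[CH:2]\C(=O)C(F)(F)F`

`CC(C)(C)[C@H:2]([CH:8]=[CH2:3])[O:9][C:5](C)=[CH2:7]>>CC(C)(C)/[CH:2]=[CH:8]\[CH2:3][CH2:7][C:5](C)=[O:9]`

The pair shown is made of two reactions of a single class: from left to right as drawn, a Claisen-type [3,3]-sigmatropic rearrangement of an allyl vinyl or allyl aryl ether, sulfide or amine each time.

Common to the trifluoroacetyl member and the tert-butyl member is a chain of six labelled atoms, C3, C8, C2, O9, C5 and C7 in that order, and the set of bonds that change along it. On the left-hand side of each reaction stands an ether: O9 links C2 to C5, C5 carries a methyl group and a double bond to C7, and C2 carries a vinyl group, with C8 double-bonded to C3. On the right-hand side stands an open-chain ketone, with C5 as its carbonyl carbon. The right-hand side has a new bond, C7-C3, that the left-hand side lacks, and O9-C2 is gone. C5-O9 rises to a double bond, and C2-C8 rises to a double bond. C7-C5 drops to a single bond, and C8-C3 drops to a single bond. The one group that is changed is the substituent on C2: a trifluoroacetyl group in the trifluoroacetyl member, a tert-butyl group in the tert-butyl member. On the left-hand side it sits on C2, the carbon that holds O9. On the right-hand side it sits on that same atom, now an end of the C2-C8 double bond.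

Neither the kind of energy nor the level changes: each number is an electronic reaction energy at B3LYP-D3(BJ)/def2-SVP; lower means further towards the negative; at 1.0 kcal/mol or less apart, two reaction energies are too close to call; for both members the reaction energy is taken between the reactant and the product, each at its lowest located minimum, right-hand side less left-hand side; the four numbers rest on the structures optimised in the gas phase.

In the gas phase the trifluoroacetyl member shows a reaction energy of -27.0 kcal/mol, the tert-butyl member one of -16.5 kcal/mol: the trifluoroacetyl member is lower in reaction energy by 10.5 kcal/mol.

The trifluoroacetyl member's reaction energy in a conductor-like polarizable continuum model of acetonitrile amounts to -29.0 kcal/mol, the tert-butyl member's to -18.0 kcal/mol; the difference comes to 11.0 kcal/mol, and the lower value belongs to the trifluoroacetyl member.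

The difference, the tert-butyl member's reaction energy less the trifluoroacetyl member's, is what a formal exchange would cost or give: the tert-butyl member's reaction forwards together with the trifluoroacetyl member's backwards.

As the medium changes, the trifluoroacetyl member's reaction energy shifts by -2.0 kcal/mol, the tert-butyl member's by -1.5 kcal/mol; that takes the difference from +10.5 kcal/mol to +11.0 kcal/mol: a change of 0.5 kcal/mol.

For this class the count runs over 1,477 pairs, which draw on 1,515 reactions: a reaction energy shifts by 1.1 kcal/mol in the median, a difference by 0.5 kcal/mol (sizes only); eight in ten differences change by 1.1 kcal/mol at most; for the 1,083 pairs that can be ranked in the gas phase, the ranking in the conductor-like model of acetonitrile is the same in 952, reversed in none and too close to call in 131; that count includes this pair.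

If the pair is a new one of this class, take the difference in the conductor-like model of acetonitrile to be its value in the gas phase: within 1.1 kcal/mol of that value eight times out of ten; in 952 of the 1,083 ranked pairs the lower member stays the same; for a single reaction energy the median shift is 1.1 kcal/mol, two times the difference's 0.5 kcal/mol or more; agreement between the two settings is counted; the accuracy of the continuum model is a separate matter.

This pair: a change of 0.5 kcal/mol in the difference, within the 1.1 kcal/mol that covers eight pairs in ten; the ranking is the same both times: the trifluoroacetyl member lies lower in the gas phase and in the conductor-like model of acetonitrile.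

How often such an estimate holds was counted on some computed cases of the class; for further cases it may hold less often.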